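`CO[B:4](OC)[CH2:8]/[CH:5]=[CH:1]/[N+](=O)[O-]`

Two methoxy groups sit on boron B4 and a nitro group sits on C1 in the step as drawn, `CO[B:4](OC)[CH2:8]/[CH:5]=[CH:1]/[N+](=O)[O-]>>CO[B:4](OC)[C@@H:1]([N+](=O)[O-])[CH:5]=[CH2:8]`. The step drawn here, read from left to right, is a 1,3-borotropic shift of an allylboron compound.

In the reactant, B4 carries three substituents: the two methoxy groups, each bonded through oxygen, and the methylene carbon C8. It has no fourth bond in the drawing and no formal charge. C8 holds two hydrogens and is joined to C5, which holds one hydrogen. C5 and C1 share the carbon-carbon double bond, drawn trans, with C8 on one side and the nitro group on the other. C1 holds one hydrogen and the nitrogen of the nitro group. That nitrogen carries a formal plus charge and one of its two oxygens a formal minus charge, so the molecule as a whole is neutral. Boron and the nitro group thus stand at opposite ends of a chain of three carbons, C8, C5 and C1, with C5 in the middle.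

Four bonds change in this step, all around that chain. B4-C1 forms and B4-C8 breaks. C8-C5 rises to a double bond and C5-C1 drops to a single bond. The two methoxy groups stay on B4, the nitro group stays on C1, and every hydrogen stays on its carbon. In the product, C8 is the terminal methylene end of the new double bond. C1 now bears B4, the nitro group, one hydrogen and C5, four different substituents, and the drawing gives it one definite configuration.

Barriers from the reactant at its lowest located minimum, in electronic energy, in the gas phase, on geometries optimised at B3LYP-D3(BJ)/def2-SVP. Between B3LYP-D3(BJ)/def2-SVP and ωB97M-V/def2-TZVP this step's barrier moves by +0.2 kcal/mol: from 39.1 kcal/mol to 39.3 kcal/mol. Its class, 131 steps computed alike, has a median of -1.6 kcal/mol for that change, with eight of ten from -2.9 kcal/mol to -0.5 kcal/mol: this step lies over the upper end of that span. For a next step of this class computed alike: add the class's median to the barrier at B3LYP-D3(BJ)/def2-SVP and allow for 1.3 kcal/mol: in eight of ten or more of these steps the sum lay that near the barrier at ωB97M-V/def2-TZVP. For this step the sum is 37.5 kcal/mol and the barrier at ωB97M-V/def2-TZVP 39.3 kcal/mol: 1.8 kcal/mol apart, outside the allowance; taken as it is, the barrier at B3LYP-D3(BJ)/def2-SVP misses that at ωB97M-V/def2-TZVP by 0.2 kcal/mol; this step is itself among the 131 steps counted.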